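`C/[N+:1]([O-:5])=[N:7]/c1ccccc1.[CH2:8]=[CH2:3]`

Two bonds have to be made on this board: N7-C8 and O5-C3. Nothing is broken outright in the drawing, but N7-N1 drops to a single bond and C8-C3 drops to a single bond. Let us put the molecules up and read them slowly.

On the left we have `C/[N+:1]([O-:5])=[N:7]/c1ccccc1`. N1 carries a methyl group and O5, with a formal positive charge on N1 and a formal negative charge on O5. N1 is double-bonded to N7, and N7 carries the phenyl ring. Its partner is `[CH2:8]=[CH2:3]`, with the two methylene ends C8 and C3 joined by a double bond. On the right stands `C[N:1]1[O:5][CH2:3][CH2:8][N:7]1c1ccccc1`, where the formal charges are gone. That product has a five-membered ring. Walking round it we pass N1, O5, C3, C8 and N7, and then return to N1. The methyl group is still on N1 and the phenyl ring is still on N7. C8 ends up on N7 and C3 ends up on O5, so the partner spans those two atoms.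

Now we can write down what is open. Does the path stop at an intermediate on the way, or does it run straight through? Where on the path does the transition state lie, and how high is it? And do O5-C3 and N7-C8 change together, or one after the other?

We need the ground rules for the numbers. Energies are given in electronic energy at B3LYP-D3(BJ)/def2-SVP in the gas phase, unless something else is named, and a barrier is counted from the complex of the two partners. Bond orders are Wiberg bond orders in the IAO basis.

We start at the reactant end of the path and look at the gaps between N7 and C8 and between O5 and C3. At 4% of the stretch of the path in which the bonds change the electronic energy at B3LYP-D3(BJ)/def2-SVP in the gas phase is 9.9 kcal/mol above the complex of the two partners, with N7-C8 at 2.59 Å (bond order 0.06), O5-C3 at 2.44 Å (0.07).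

Next we look for the top of the climb, where the reacting atoms form a ring of five atoms. The path runs in one stage, and the transition state lies at 53% of the stretch of the path in which the bonds change. Judged by how far the bond changes have come, the transition state is central. The climb comes out as a barrier of 25.6 kcal/mol in electronic energy above the complex of the two partners at B3LYP-D3(BJ)/def2-SVP in the gas phase. Beside it stands a barrier of 28.1 kcal/mol in electronic energy above the complex of the two partners at ωB97M-V/def2-TZVP//B3LYP-D3(BJ)/def2-SVP in the gas phase.

Now we set the two new bonds side by side. At the transition state, O5-C3 and N7-C8 are about equally far along. Tracing each of them on its own, N7-C8 reaches half of its change at 57% of the stretch of the path in which the bonds change, and O5-C3 reaches half of its change at 55% of that stretch.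

We finish on the product side of the saddle point and read the same two gaps again. At 75% of the stretch of the path in which the bonds change the electronic energy at B3LYP-D3(BJ)/def2-SVP in the gas phase is 17.2 kcal/mol above the complex of the two partners, with N7-C8 at 1.85 Å (bond order 0.72), O5-C3 at 1.73 Å (0.74).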